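The bonds to make and break can be read straight off `CS[C:5](=[S:7])[O:6][c:2]1ccc(-c2ccc(Cl)cc2)cc1>>CS[C:5]([S:7][c:2]1ccc(-c2ccc(Cl)cc2)cc1)=[O:6]`: C2-S7 forms and C2-O6 breaks. The step drawn here, read from left to right, is a 1,3 shift of an aryl group from oxygen to sulfur in O-aryl thiono compounds. C2 is a carbon of an aromatic ring, and that ring carries a second, chlorine-bearing ring at the position para to C2. O6 and S7 are both bonded to C5, which also holds the methylthio group. Drawn this way, C2 leaves O6 and ends up on S7. In the same step, O6-C5 rises to a double bond and C5-S7 drops to a single bond, as the drawn product shows.

A chemist looking at this drawing has a few plain questions. How stretched are the two bonds at C2 at the top of the climb? Is the ring carbon still attached to both atoms there? What does the step cost, and where does it end?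

The optimised transition state has C2-S7 at 2.31 Å and C2-O6 at 1.87 Å at the transition state. For reference, the two ends of the path have C2-O6 measuring 1.39 Å at the reactant end of the path and C2-S7 measuring 1.78 Å at the product end of the path. Now a yardstick for bond change: the bond orders are of Wiberg's kind, in the IAO basis and the charges are IAO charges, at B3LYP-D3(BJ)/def2-SVP. Which of the two bonds has come further? At the transition state, C2-O6 and C2-S7 are about equally far along. The transition state holds a bond order of 0.52 for C2-S7 at the transition state and a bond order of 0.42 for C2-O6. In terms of progress, C2-S7 stands at 51% of its change in bond order, and C2-O6 stands at 55% of its change in bond order. The calculation also reports a synchronicity of 0.97 at the transition state.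

Where does this structure lie between the two ends? The saddle point is central, and the two forming and breaking bonds have made 53% of their change in bond order on average at the transition state. Is there an intermediate to look for on the way? The path has a single stage.

And the two bonds at C5, which trade double and single character? The transition state has a bond order of 1.43 for O6-C5 at the transition state and a bond order of 1.32 for C5-S7. Which of O6 and S7 takes up electrons on the way there? O6 carries -0.29 e on O6 at the reactant end of the path, then -0.37 e on O6 at the transition state. S7 carries -0.15 e on S7 at the reactant end of the path, then -0.04 e on S7 at the transition state.

Now the cost. How high is the climb? Here the level is ωB97M-V/def2-TZVP//B3LYP-D3(BJ)/def2-SVP in the gas phase, energies are told in electronic energy and a barrier is measured from the minimum at the reactant end of the path, save where something else is named. On that footing the calculation finds a 41.7 kcal/mol barrier above the minimum at the reactant end of the path, in electronic energy at ωB97M-V/def2-TZVP//B3LYP-D3(BJ)/def2-SVP in the gas phase. Where does the step end? The computed figure for the whole step is a -14.8 kcal/mol reaction energy between the minima at the two ends of the path, in electronic energy at ωB97M-V/def2-TZVP//B3LYP-D3(BJ)/def2-SVP in the gas phase. How does a solvent bear on the barrier? The barrier, counted from the reactant at its lowest located minimum, rises by 1.1 kcal/mol on the way from the gas phase into the SMD (solvation model based on density) continuum model of acetonitrile, at B3LYP-D3(BJ)/def2-SVP, in electronic energy. The barrier, counted from the reactant at its lowest located minimum, moves by 0.5 kcal/mol on the way from the gas phase into the SMD (solvation model based on density) continuum model of toluene, at B3LYP-D3(BJ)/def2-SVP, in electronic energy: the two values count as about the same.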